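Start with what the drawing shows. In `C/[N:3]=[N+:5](\C)[N-:1]C(C)=O`, N1 carries the acetyl group and the formal negative charge, N5 carries a methyl group and the formal positive charge, and N3 carries the other methyl group. In `[CH:8]#[C:7]C(F)(F)F`, C7 bears the trifluoromethyl group and C8 bears a hydrogen. The step drawn here, read from left to right, is a 1,3-dipolar cycloaddition of an azimine to an alkyne. N3-C7 and N1-C8 form, C7-C8 drops to a double bond, and N3-N5 drops to a single bond. The product `CC(=O)N1C=C(C(F)(F)F)N(C)N1C` has a five-membered ring.

What could be said of the energy from these structures alone? The forecaster reasoned that the trifluoromethyl group would pull electron density out of the triple bond. It reasoned that the dipole would be high in energy and poorly stabilized. The forecaster concluded that this matched pairing should ease the barrier. The forecaster argued that two new sigma bonds between nitrogen and carbon should outweigh the lost pi bond and the delocalization of the dipole. It expected the weak nitrogen-nitrogen bonds of the ring to count against that, and it still judged that the step should release energy.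

Before any number, a sceptic asks what is being counted: energies are given in electronic energy at ωB97M-V/def2-TZVP//B3LYP-D3(BJ)/def2-SVP in the gas phase, unless something else is named, and a barrier is counted from the separated molecules. Counted that way, the calculation arrives at a barrier in electronic energy above the separated molecules at ωB97M-V/def2-TZVP//B3LYP-D3(BJ)/def2-SVP in the gas phase that comes to 8.8 kcal/mol. The blind forecast of 13.0 kcal/mol for the barrier in electronic energy above the separated molecules at ωB97M-V/def2-TZVP//B3LYP-D3(BJ)/def2-SVP in the gas phase lies 4.2 kcal/mol over the calculated value. And how far down does the whole step go? The computed answer is a reaction energy in electronic energy between the separate, relaxed molecules of the two sides at ωB97M-V/def2-TZVP//B3LYP-D3(BJ)/def2-SVP in the gas phase that comes to -68.0 kcal/mol. The blind forecast of -48.0 kcal/mol for the reaction energy in electronic energy between the separate, relaxed molecules of the two sides at ωB97M-V/def2-TZVP//B3LYP-D3(BJ)/def2-SVP in the gas phase lies 20.0 kcal/mol over the calculated value.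

Is a bare electronic energy the right quantity to quote? The first correction brings a barrier in electronic energy with zero-point energy above the separated molecules at ωB97M-V/def2-TZVP//B3LYP-D3(BJ)/def2-SVP in the gas phase that comes to 10.1 kcal/mol. Enthalpy comes next, with a barrier in enthalpy above the separated molecules at ωB97M-V/def2-TZVP//B3LYP-D3(BJ)/def2-SVP in the gas phase that comes to 9.5 kcal/mol. What happens once free energy enters? The harmonic treatment brings a barrier in free energy (harmonic, 1 atm) above the separated molecules at ωB97M-V/def2-TZVP//B3LYP-D3(BJ)/def2-SVP in the gas phase that comes to 23.3 kcal/mol. The low modes are the next thing to question, and their treatment after Grimme yields a barrier in free energy (low modes after Grimme, 1 atm) above the separated molecules at ωB97M-V/def2-TZVP//B3LYP-D3(BJ)/def2-SVP in the gas phase that comes to 23.5 kcal/mol.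

One assumption is still hidden there. A standard state fixes the concentration at which every species is taken to stand when its free energy is quoted, and for dissolved species that is conventionally the molar one. With that state the calculation arrives at a barrier in free energy (low modes after Grimme, 1 M) above the separated molecules at ωB97M-V/def2-TZVP//B3LYP-D3(BJ)/def2-SVP in the gas phase that comes to 21.6 kcal/mol. Going from electronic energy to free energy (low modes after Grimme, 1 M) at B3LYP-D3(BJ)/def2-SVP in the gas phase raises the barrier, counted from the separated molecules, by 12.8 kcal/mol.

Finally, where does the count begin? The two partners also form a complex, and from that zero the calculation has a barrier in electronic energy above the complex of the two partners at ωB97M-V/def2-TZVP//B3LYP-D3(BJ)/def2-SVP in the gas phase that comes to 15.8 kcal/mol. How far apart do the two zeros lie? Counted from the complex of the two partners the barrier in electronic energy at B3LYP-D3(BJ)/def2-SVP in the gas phase is 9.8 kcal/mol higher than counted from the separated molecules. Keep basis-set superposition in mind: with a double-zeta basis, partners that sit close use each other's basis functions, so the complex and the saddle point both come out a few kcal/mol too low relative to the separated molecules.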